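Start with the drawing, and with the groups on and next to the reacting atoms: `C[S@@:1](=O)[O:2][CH2:9][C:4](C(F)(F)F)=[CH2:5]>>C[S@:1](=O)([CH2:5][C:4](C(F)(F)F)=[CH2:9])=[O:2]`. The step drawn here, read from left to right, is a [2,3] rearrangement of an allyl sulfinate to an allyl sulfone. What sits on the sulfur of the reactant? S1 carries a methyl group, one doubly bound oxygen and O2, and O2 links it to the methylene carbon C9. And what sits next to C9? That is C4, which carries the trifluoromethyl group and is double-bonded to C5, a methylene end. Which bonds change? You can read them off the two sides. C5-S1 forms and C9-O2 breaks. Then C4-C9 rises to a double bond, C5-C4 drops to a single bond, and O2-S1 rises to a double bond. What do you have in the product? S1 now carries the methyl group, two doubly bound oxygens and C5. C5 is a methylene group linking the sulfur to C4, and C9 is the methylene end of the alkene. At the saddle point, S1, O2, C9, C4 and C5 form a ring of five atoms. Every structure stays as optimised in the gas phase; a solvent model changes the energy alone; every barrier is taken from the reactant at its lowest located minimum; one level serves throughout, B3LYP-D3(BJ)/def2-SVP, and the energies are electronic. In the gas phase this step's barrier is 34.6 kcal/mol; in a conductor-like polarizable continuum model of toluene it is 32.9 kcal/mol; the shift with the change of medium is -1.7 kcal/mol. Taking the 96 counted steps of the class together, the shift of the barrier has -1.7 kcal/mol as its median and -2.4 kcal/mol to -1.4 kcal/mol as the span of eight in ten; this step, itself counted, lies within that span. Should a further step of the class come up, the barrier in the gas phase less 1.7 kcal/mol serves as the estimate of the one in the conductor-like model of toluene, the margin being 0.7 kcal/mol (so far does the span reach from its median); the margin takes up the spread of the shift: how near a continuum model comes to a real solvent is another matter. Put to this step, the rule gives 34.6 kcal/mol less 1.7 kcal/mol, or 32.9 kcal/mol: to the tenth the barrier computed in the conductor-like model of toluene; without the 1.7 kcal/mol of the rule the gap is 1.7 kcal/mol.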